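A: Start from the groups in `c1cc(C[S:2][O:8][CH2:3][C:5]#[CH:9])ccn1>>c1cc(C[S@@:2]([CH:9]=[C:5]=[CH2:3])=[O:8])ccn1`. S2 carries a methylene group that ties it to a pyridine ring, and S2 is also bonded to O8. O8 sits on the propargylic carbon C3, and C3 is joined to the alkyne carbon C5, whose triple bond runs to the terminal carbon C9.

B: Which bonds have to change?

A: C9-S2 forms and C3-O8 breaks. C5-C3 rises to a double bond, O8-S2 rises to a double bond, and C9-C5 drops to a double bond. The reacting atoms form a ring of five atoms at the transition state.

B: What kind of step is that?

A: The step drawn here, read from left to right, is a [2,3]-sigmatropic rearrangement of a propargylic sulfenate to an allenyl sulfoxide.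

B: What would one expect from the structures alone?

A: The forecaster reasoned that a weak sulfur-oxygen single bond would give way to a strong sulfoxide bond. It expected the allene to take back part of that gain, so the step should stay clearly downhill. The forecaster expected the bending of the alkyne to be the main cost of the barrier.

B: How high is that barrier?

A: Barriers are counted from the reactant at its lowest located minimum; unless something else is named they are given in electronic energy, in the gas phase, at ωB97M-V/def2-TZVP//B3LYP-D3(BJ)/def2-SVP. For this saddle point the calculation gives a 23.9 kcal/mol barrier in electronic energy above the reactant at its lowest located minimum at ωB97M-V/def2-TZVP//B3LYP-D3(BJ)/def2-SVP in the gas phase. The blind forecast of 19.0 kcal/mol for the barrier in electronic energy above the reactant at its lowest located minimum at ωB97M-V/def2-TZVP//B3LYP-D3(BJ)/def2-SVP in the gas phase was 4.9 kcal/mol too low.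

B: That is the bare electronic energy. What comes with the vibrations?

A: With zero-point energy we stand at a 22.4 kcal/mol barrier in electronic energy with zero-point energy above the reactant at its lowest located minimum at ωB97M-V/def2-TZVP//B3LYP-D3(BJ)/def2-SVP in the gas phase. Enthalpy brings a 22.1 kcal/mol barrier in enthalpy above the reactant at its lowest located minimum at ωB97M-V/def2-TZVP//B3LYP-D3(BJ)/def2-SVP in the gas phase. The harmonic free energy gives a 23.6 kcal/mol barrier in free energy (harmonic, 1 atm) above the reactant at its lowest located minimum at ωB97M-V/def2-TZVP//B3LYP-D3(BJ)/def2-SVP in the gas phase.

B: And the soft vibrations?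

A: In the treatment after Grimme, each vibration's entropy lies between that of a harmonic oscillator and that of a free rotor, the softer the vibration the closer to the rotor, while zero-point energy and enthalpy stay harmonic. That treatment gives a 23.0 kcal/mol barrier in free energy (low modes after Grimme, 1 atm) above the reactant at its lowest located minimum at ωB97M-V/def2-TZVP//B3LYP-D3(BJ)/def2-SVP in the gas phase.

B: And the standard state?

A: With it changed we have a 23.6 kcal/mol barrier in free energy (harmonic, 1 M) above the reactant at its lowest located minimum at ωB97M-V/def2-TZVP//B3LYP-D3(BJ)/def2-SVP in the gas phase and a 23.0 kcal/mol barrier in free energy (low modes after Grimme, 1 M) above the reactant at its lowest located minimum at ωB97M-V/def2-TZVP//B3LYP-D3(BJ)/def2-SVP in the gas phase.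

B: What if the count starts from the end of the path itself?

A: That count gives a 24.0 kcal/mol barrier in electronic energy above the minimum at the reactant end of the path at ωB97M-V/def2-TZVP//B3LYP-D3(BJ)/def2-SVP in the gas phase.

B: Where does the step lead?

A: The step shows a 2.0 kcal/mol reaction energy in electronic energy between the minima at the two ends of the path at B3LYP-D3(BJ)/def2-SVP in the gas phase. It also shows a -4.7 kcal/mol reaction energy in electronic energy between the minima at the two ends of the path at ωB97M-V/def2-TZVP//B3LYP-D3(BJ)/def2-SVP in the gas phase. The calculation adds a -4.7 kcal/mol reaction energy in electronic energy between the separate, relaxed molecules of the two sides at ωB97M-V/def2-TZVP//B3LYP-D3(BJ)/def2-SVP in the gas phase. The blind forecast of -18.0 kcal/mol for the reaction energy in electronic energy between the separate, relaxed molecules of the two sides at ωB97M-V/def2-TZVP//B3LYP-D3(BJ)/def2-SVP in the gas phase was 13.3 kcal/mol too low.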